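Let us put on the board what the forecaster could see, and what not. It had the two drawn structures, the list of bonds that change, and the question; it had no number of the calculation. The reactant is `[H]/[N:3]=[C:6](/C)[C:4](C)(N)[OH:9]` and the product is `C[C:6]1([OH:9])[NH:3][C:4]1(C)N`. In the reactant, O9 of the hydroxyl group is bonded to C4, which also carries a methyl group and an amino group. Next to C4 stands C6, which bears a methyl group and is drawn with a double bond to N3. In the product, O9 is bonded to C6, and N3, C4 and C6 make up a three-membered ring. Between the two drawings, C4-O9 breaks, C6-O9 forms, C4-N3 forms, and C6-N3 drops to a single bond.

Now the reasoning from those drawings. The forecaster reasoned that a neutral hydroxyl shift without any acid to help would need considerable charge separation at the transition state. It pictured a hydroxide-like oxygen bridging a cationic carbon framework. The forecaster thought that the lone pair of the amino group would stabilise positive charge growing on C4, and that this should ease the loss of the bond from C4 to oxygen. The methyl groups were expected to add some further help. Even so, the forecaster judged the geometry demanding, with the oxygen expected to bridge while the nitrogen swings round on the other side. It therefore expected a high barrier. For the lengths, the forecaster argued that a stabilised cationic C4 should leave the breaking bond to oxygen very much stretched. The new bond from oxygen to the imine carbon was expected to be only partly made. Finally, the forecaster reasoned that an advanced oxygen transfer in an energy-consuming reaction should give a transition state that looks like the product, and it expected a late one.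

The energies are electronic energies at B3LYP-D3/TZVP in the gas phase, each side as the set optimised it: the energies and the saddle point come from the RGD1 data set, which assigned the saddle point to this reaction with a trained classifier and reports no path followed from it at a DFT level. Ours are the bond orders (Wiberg, IAO basis) and the IAO charges, at B3LYP-D3(BJ)/def2-SVP on the set's geometries.

We begin with the geometry around the migrating oxygen. At the saddle point the reacting atoms form a ring of four atoms, N3, C6, O9 and C4. For the new bond to oxygen the optimised structure has a C6-O9 distance of 1.76 Å at the transition state. On that length, the forecast of 1.75 Å for C6-O9 is 0.01 Å shorter than the calculated value and counts as a hit. For the bond that breaks we find a C4-O9 distance of 2.25 Å. The forecast of 2.15 Å for C4-O9 is 0.10 Å shorter than the calculated value and counts as a hit. The remaining side of the ring shows a C4-N3 distance of 2.38 Å, and with it goes a C4-N3 bond order of 0.18.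

Next, the energies. The calculation gives a reaction energy that comes to 18.9 kcal/mol. For the back reaction there is a 34.9 kcal/mol reverse barrier above the product. In the forward direction the saddle point stands for a 53.9 kcal/mol barrier above the reactant. As for the height: the blind forecast of 55.0 kcal/mol for the barrier lies 1.1 kcal/mol over the calculated value and counts as a hit.

What is left on the board is how far each bond has come in this one picture. On the two bonds to oxygen: C4-O9 has made 84% of its change in bond order at the transition state, and C6-O9 has made 48% of its change in bond order. For the ring-closing bond, C4-N3 has made 15% of its change in bond order. On average the three forming and breaking bonds stand at 49% of their change in bond order. Turning to the position of the saddle point between the two sides, the blind forecast that the transition state would be late does not hold: this is a central transition state.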